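Start with the two substrates as drawn, `O=[CH:6][C:7](=O)/[CH:2]=[CH:4]/O` and `C/[CH:4]=[CH:2]/[C:7](=O)[CH:6]=O`. Each carries a formyl group, with carbon C6, on a ketone carbon C7, and C7 is joined through C2 to the alkene carbon C4. The only difference is the group on C4: a hydroxy group in one member, a methyl group in the other. With labels the hydroxy case reads `O=[CH:6][C:7](=O)/[CH:2]=[CH:4]/O>>O=[CH:6][C@H:4](O)[CH:2]=[C:7]=O`. The formyl group moves across the alkene. C7-C6 breaks and C6-C4 forms, and C7 ends up as the central carbon of a ketene. The reacting atoms C6, C7, C2 and C4 make a ring of four atoms at the transition state. The varied group therefore sits directly on an atom that gains a bond, the carbon that receives the migrating formyl group.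

The forecaster reasoned that the electrons of the alkene would be pushed toward C7 as the ketene takes shape. It reasoned that C4 would then be short of electrons when the formyl carbon arrives. The oxygen lone pairs of the hydroxy group were expected to feed that centre strongly, while the methyl group was expected to give only weak help. The forecaster also thought that the hydroxy proton could reach toward the oxygen of the migrating formyl group. In the forecaster's view the starting material would get no comparable extra stabilisation from the hydroxy group to offset this. The hydroxy member was therefore expected to have the lower barrier, by a clear gap.

For the energies, barriers are counted from the minimum at the reactant end of the path; unless something else is named they are given in electronic energy, in the gas phase, at ωB97M-V/def2-TZVP//B3LYP-D3(BJ)/def2-SVP. On the question of which member, the blind forecast that the hydroxy member would have the lower barrier holds: the barrier in electronic energy above the minimum at the reactant end of the path at ωB97M-V/def2-TZVP//B3LYP-D3(BJ)/def2-SVP in the gas phase for the hydroxy member, 66.9 kcal/mol, is lower than that for the methyl member, 74.7 kcal/mol. The blind forecast of 6.0 kcal/mol for the gap by which the hydroxy member would lie below the other, both barriers taken in electronic energy above the minimum at the reactant end of the path at ωB97M-V/def2-TZVP//B3LYP-D3(BJ)/def2-SVP in the gas phase, came out 1.8 kcal/mol too small, which counts as a hit. Put from one member to the other, the barrier in electronic energy above the minimum at the reactant end of the path at ωB97M-V/def2-TZVP//B3LYP-D3(BJ)/def2-SVP in the gas phase of the hydroxy member lies 7.8 kcal/mol below that of the methyl member.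

Now the transition states, starting with the bond made at the substituted carbon. In the optimised saddle points, C6-C4 at the transition state of the hydroxy member, 2.19 Å, is shorter than that bond at the transition state of the methyl member, 2.24 Å. For the bond that the formyl group gives up, C7-C6 at the transition state of the methyl member, 2.06 Å, is longer than that bond at the transition state of the hydroxy member, 2.02 Å. Within the hydroxy member alone, C7-C6 at the transition state of the hydroxy member, 2.02 Å, is shorter than C6-C4, 2.19 Å. Lengths are one gauge and bond orders another; bond orders are Wiberg bond orders in the IAO basis, at B3LYP-D3(BJ)/def2-SVP. By that gauge, the two members are about the same in the share of its change in bond order that C6-C4 has made and the share of its change in bond order that C7-C6 has made, all at the transition state. As for the place of the saddle point on the path, the transition state is central in both members.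

Where does each step end? The calculation finds that the reaction energy in electronic energy between the minima at the two ends of the path at ωB97M-V/def2-TZVP//B3LYP-D3(BJ)/def2-SVP in the gas phase for the hydroxy member, 5.7 kcal/mol, is higher than that for the methyl member, 1.4 kcal/mol.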